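`C[C:5](=[CH:9]/[CH:6]=[CH2:10])/[CH:3]=[CH:4]\[CH3:11]`

The reactant `C=C/C=C(C)\C=C/C` is an open chain of seven carbons with one substituent: a methyl group on C5, the carbon joined to both C3 and C9. H11 is one of the hydrogens on C11, the methyl end of the chain, and C11 is attached to C4 of the C3-C4 double bond. The far end, C10, is a methylene end joined to C6. In the step, the H11-C10 bond forms and the H11-C11 bond breaks. Along the chain, C11-C4 rises to a double bond, C3-C5 rises to a double bond and C9-C6 rises to a double bond, while C4-C3 drops to a single bond, C5-C9 drops to a single bond and C6-C10 drops to a single bond. In the product `C=C/C=C(C)\C=C/C`, C10 is the methyl end and C11 the methylene end.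

The forecaster reasoned that both sides would have one and the same constitution. It concluded that the step would be thermoneutral. The forecaster pictured a coiled transition structure with a bridging hydrogen and partial loss of conjugation. It reasoned that the barrier would come from this coiled geometry.

The level is ωB97M-V/def2-TZVP//B3LYP-D3(BJ)/def2-SVP in the gas phase and the energies are given in electronic energy, unless something else is named; a barrier is counted from the reactant at its lowest located minimum. The step has a reaction energy in electronic energy between the separate, relaxed molecules of the two sides at ωB97M-V/def2-TZVP//B3LYP-D3(BJ)/def2-SVP in the gas phase that comes to 0.0 kcal/mol. For that balance, the blind forecast of 0.0 kcal/mol for the reaction energy in electronic energy between the separate, relaxed molecules of the two sides at ωB97M-V/def2-TZVP//B3LYP-D3(BJ)/def2-SVP in the gas phase came out exactly right, which counts as a hit. The calculation puts the saddle point at a barrier of 26.7 kcal/mol in electronic energy above the reactant at its lowest located minimum at ωB97M-V/def2-TZVP//B3LYP-D3(BJ)/def2-SVP in the gas phase. The blind forecast of 23.0 kcal/mol for the barrier in electronic energy above the reactant at its lowest located minimum at ωB97M-V/def2-TZVP//B3LYP-D3(BJ)/def2-SVP in the gas phase came out 3.7 kcal/mol too low.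

That figure is a bare electronic energy, one kind among several for the same saddle point. Zero-point energy is the vibrational energy that a molecule retains even at absolute zero. Adding it gives a barrier of 23.8 kcal/mol in electronic energy with zero-point energy above the reactant at its lowest located minimum at ωB97M-V/def2-TZVP//B3LYP-D3(BJ)/def2-SVP in the gas phase. Enthalpy comes next, with a barrier of 23.0 kcal/mol in enthalpy above the reactant at its lowest located minimum at ωB97M-V/def2-TZVP//B3LYP-D3(BJ)/def2-SVP in the gas phase. The free energy stands at a barrier of 23.4 kcal/mol in free energy (harmonic, 1 atm) above the reactant at its lowest located minimum at ωB97M-V/def2-TZVP//B3LYP-D3(BJ)/def2-SVP in the gas phase, and the treatment of the low modes gives a barrier of 24.1 kcal/mol in free energy (low modes after Grimme, 1 atm) above the reactant at its lowest located minimum at ωB97M-V/def2-TZVP//B3LYP-D3(BJ)/def2-SVP in the gas phase. The other standard state gives a barrier of 23.4 kcal/mol in free energy (harmonic, 1 M) above the reactant at its lowest located minimum at ωB97M-V/def2-TZVP//B3LYP-D3(BJ)/def2-SVP in the gas phase, and with the low modes treated in the same way the calculation has a barrier of 24.1 kcal/mol in free energy (low modes after Grimme, 1 M) above the reactant at its lowest located minimum at ωB97M-V/def2-TZVP//B3LYP-D3(BJ)/def2-SVP in the gas phase.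

The geometries can stay fixed while the electronic energy is evaluated anew. The barrier in electronic energy above the reactant at its lowest located minimum in the gas phase, always with the saddle point and the minima on both sides as optimised at B3LYP-D3(BJ)/def2-SVP, comes to 21.0 kcal/mol at B3LYP-D3(BJ)/def2-SVP, 22.9 kcal/mol at B3LYP-D3(BJ)/def2-TZVP, 19.3 kcal/mol at PBE0-D3(BJ)/def2-SVP, 22.8 kcal/mol at ωB97X-D/def2-SVP and 26.7 kcal/mol at ωB97M-V/def2-TZVP. On the basis set, set against B3LYP-D3(BJ)/def2-SVP, B3LYP-D3(BJ)/def2-TZVP//B3LYP-D3(BJ)/def2-SVP raises the barrier, counted from the reactant at its lowest located minimum, by 1.9 kcal/mol, both in electronic energy in the gas phase. On the functional, set against B3LYP-D3(BJ)/def2-SVP, PBE0-D3(BJ)/def2-SVP//B3LYP-D3(BJ)/def2-SVP lowers the barrier, counted from the reactant at its lowest located minimum, by 1.7 kcal/mol, both in electronic energy in the gas phase, and set against B3LYP-D3(BJ)/def2-SVP, ωB97X-D/def2-SVP//B3LYP-D3(BJ)/def2-SVP raises the barrier, counted from the reactant at its lowest located minimum, by 1.8 kcal/mol, both in electronic energy in the gas phase.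

Continuum solvent models come last. Going from the gas phase to a conductor-like polarizable continuum model of acetonitrile at B3LYP-D3(BJ)/def2-SVP, in electronic energy, moves the barrier, counted from the reactant at its lowest located minimum, by 0.8 kcal/mol, which counts as about the same, and going from the gas phase to the SMD (solvation model based on density) continuum model of acetonitrile at B3LYP-D3(BJ)/def2-SVP, in electronic energy, moves the barrier, counted from the reactant at its lowest located minimum, by 0.6 kcal/mol, which counts as about the same. Then comes the other solvent: going from the gas phase to a conductor-like polarizable continuum model of toluene at B3LYP-D3(BJ)/def2-SVP, in electronic energy, moves the barrier, counted from the reactant at its lowest located minimum, by 0.4 kcal/mol, which counts as about the same, and going from the gas phase to the SMD (solvation model based on density) continuum model of toluene at B3LYP-D3(BJ)/def2-SVP, in electronic energy, moves the barrier, counted from the reactant at its lowest located minimum, by 0.2 kcal/mol, which counts as about the same.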